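Bonds to sort out in `COC/[C:1](C)=[S+:3]/[O-:7].FC(F)(F)[C:4]#[CH:6]>>COC[C@:1]1(C)[S:3][O:7][C:4](C(F)(F)F)=[CH:6]1`: C1-C6 and O7-C4 are the two new ones, and no bond breaks outright. C1-S3 drops to a single bond. C6-C4 is a triple bond in the alkyne and a double bond in the product. S3-O7 is a single line on both sides of the drawing, so the drawing alone says nothing about that one.

Now the atoms. In `COC/[C:1](C)=[S+:3]/[O-:7]`, C1 carries a methyl group and a methoxymethyl group and is double-bonded to S3. S3 has a formal plus charge, and O7, bonded to S3, has a formal minus. So the chain C1, S3, O7 has two ends, C1 and O7, and those are the atoms that take up the alkyne. The alkyne `[CH:6]#[C:4]C(F)(F)F` offers two carbons: C4 carries the trifluoromethyl group and C6 carries the hydrogen. Two pairings of ends are possible. The product as drawn, `COC[C@@:1]1(C)[CH:6]=[C:4](C(F)(F)F)[O:7][S:3]1`, has C1 on the hydrogen-bearing C6 and O7 on C4.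

Walking round the drawn ring gives C1, S3, O7, C4, C6 and back to C1: five-membered, with S3 and O7 bonded to each other and the trifluoromethyl group on the ring carbon attached to O7. C1 ends up with four different neighbours (methyl, methoxymethyl, S3, C6), so it is a stereocentre in the product. Both new bonds belong to this one step, so there is one saddle point to look at. How high is its barrier?

Energies are electronic, at B3LYP-D3(BJ)/def2-SVP; the barrier is counted from the complex of the two partners; each number in a solvent rests on single points at the gas-phase geometries and is set against the gas phase; 0.5 kcal/mol or less counts as about the same. For this step the calculation arrives at a barrier of 15.8 kcal/mol in the gas phase. In acetonitrile the conductor-like model raises the barrier by 1.4 kcal/mol and SMD raises it by 0.6 kcal/mol. At the saddle point the reacting atoms C1, S3, O7, C4 and C6 form a ring of five atoms. In toluene the conductor-like model raises the barrier by 0.8 kcal/mol and SMD raises it by 0.1 kcal/mol: the second counts as about the same as in the gas phase. C4 carries the trifluoromethyl group on both sides of the reaction. Of the two solvents in the conductor-like model, acetonitrile gives the higher barrier, by 0.6 kcal/mol. By charge is meant the IAO charge. The labelled atoms are C1, S3 and O7 of the sulfur compound and C4 and C6 of the alkyne; at them C1-C6 and O7-C4 form, C1-S3 drops to a single bond, C6-C4 becomes a double bond, and S3-O7 is drawn single on both sides. At the transition state the labelled atoms bear 0.36 e less charge, signs aside, than at the reactant end of the path. Take 100 steps computed alike whose labelled atoms bear over 0.10 e less charge, signs aside, at the transition state: acetonitrile in the conductor-like model lowers the barrier in 31 of them, leaves it about the same in 36 and raises it in 33; this step is among the 33 with the higher barrier; in SMD acetonitrile raises this step's barrier.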